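What barrier and reaction energy does each level of theory give for `C[C:5]#[N+:8][S-:3].C1C[C:6](=[O:7])C1>>C[C:5]1=[N:8][S:3][O:7][C:6]12CCC2`, and how far does each barrier lie from the value at the level of the geometries?

On the left, C5 carries a methyl group and is bonded to N8, which bears the formal positive charge, and the end atom S3 bears the formal negative charge. In the partner, the carbonyl carbon C6 sits in a four-membered ring between two methylene groups and carries O7. Two bonds form, C5-C6 and S3-O7. C6-O7 drops to a single bond, and C5-N8 drops to a double bond. The product holds a five-membered ring that shares one carbon with the four-membered ring. As drawn, from left to right, this step is a 1,3-dipolar cycloaddition of a nitrile sulfide to a carbonyl group. This way round is computed here as a rival to the other one; whether partners of these two kinds take it in an experiment is not said here.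

The saddle point and the minima on both sides were optimised at B3LYP-D3(BJ)/def2-SVP, and every other level here is a single point on those geometries. Unless something else is named, an energy here is an electronic energy at B3LYP-D3(BJ)/def2-SVP in the gas phase, and a barrier is counted from the separated molecules. How high is the barrier at the level of the geometries? The step has a 17.5 kcal/mol barrier in electronic energy above the separated molecules at B3LYP-D3(BJ)/def2-SVP in the gas phase.

What do the other levels give for the same saddle point? The calculation yields a 25.9 kcal/mol barrier in electronic energy above the separated molecules at B3LYP/6-31G(d)//B3LYP-D3(BJ)/def2-SVP in the gas phase. The next entry is an 18.4 kcal/mol barrier in electronic energy above the separated molecules at B3LYP-D3(BJ)/6-31G(d)//B3LYP-D3(BJ)/def2-SVP in the gas phase. Two entries with a second functional come then: the step has a 16.8 kcal/mol barrier in electronic energy above the separated molecules at PBE0-D3(BJ)/def2-SVP//B3LYP-D3(BJ)/def2-SVP in the gas phase, and also an 18.9 kcal/mol barrier in electronic energy above the separated molecules at PBE0-D3(BJ)/def2-TZVP//B3LYP-D3(BJ)/def2-SVP in the gas phase. A third functional closes the series with a 24.5 kcal/mol barrier in electronic energy above the separated molecules at ωB97X-D/def2-TZVP//B3LYP-D3(BJ)/def2-SVP in the gas phase.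

Now the reaction energies, in the same sequence. The starting entry is a reaction energy of -12.5 kcal/mol in electronic energy between the separate, relaxed molecules of the two sides at B3LYP-D3(BJ)/def2-SVP in the gas phase. With a change of basis set comes a reaction energy of -5.1 kcal/mol in electronic energy between the separate, relaxed molecules of the two sides at B3LYP/6-31G(d)//B3LYP-D3(BJ)/def2-SVP in the gas phase, and beside it stands a reaction energy of -12.9 kcal/mol in electronic energy between the separate, relaxed molecules of the two sides at B3LYP-D3(BJ)/6-31G(d)//B3LYP-D3(BJ)/def2-SVP in the gas phase. The second functional brings a reaction energy of -18.9 kcal/mol in electronic energy between the separate, relaxed molecules of the two sides at PBE0-D3(BJ)/def2-SVP//B3LYP-D3(BJ)/def2-SVP in the gas phase, and also a reaction energy of -21.2 kcal/mol in electronic energy between the separate, relaxed molecules of the two sides at PBE0-D3(BJ)/def2-TZVP//B3LYP-D3(BJ)/def2-SVP in the gas phase. The third brings a reaction energy of -17.6 kcal/mol in electronic energy between the separate, relaxed molecules of the two sides at ωB97X-D/def2-TZVP//B3LYP-D3(BJ)/def2-SVP in the gas phase.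

What remains is the last part of the question, the distance of each barrier from the value at the level of the geometries. In electronic energy in the gas phase, the change from B3LYP-D3(BJ)/def2-SVP to B3LYP/6-31G(d)//B3LYP-D3(BJ)/def2-SVP raises the barrier, counted from the separated molecules, by 8.4 kcal/mol. Next, in electronic energy in the gas phase, the change from B3LYP-D3(BJ)/def2-SVP to B3LYP-D3(BJ)/6-31G(d)//B3LYP-D3(BJ)/def2-SVP moves the barrier, counted from the separated molecules, by 0.9 kcal/mol, which counts as about the same. Turning to the second functional, in electronic energy in the gas phase, the change from B3LYP-D3(BJ)/def2-SVP to PBE0-D3(BJ)/def2-SVP//B3LYP-D3(BJ)/def2-SVP moves the barrier, counted from the separated molecules, by 0.7 kcal/mol, which counts as about the same. With its other basis set, in electronic energy in the gas phase, the change from B3LYP-D3(BJ)/def2-SVP to PBE0-D3(BJ)/def2-TZVP//B3LYP-D3(BJ)/def2-SVP raises the barrier, counted from the separated molecules, by 1.4 kcal/mol. Finally, in electronic energy in the gas phase, the change from B3LYP-D3(BJ)/def2-SVP to ωB97X-D/def2-TZVP//B3LYP-D3(BJ)/def2-SVP raises the barrier, counted from the separated molecules, by 7.0 kcal/mol.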